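How high is the barrier for this ring's motion, and what does the ring pass through on the way up? Here is the molecule: `[C@@H:2]1([CH3:9])[N:6]([CH2:1][C@@H:8]([CH2:3][CH2:10]1)[c:7]1nc(-c2c(F)cc(cc2)C(Nc2nccc(C(F)(F)F)c2)=O)c2n1ccnc2N)[C:5](C1(CCC1)O)=[O:4]`. Behind energies and coordinates stands OrbMol v2, a neural network potential. The part that moves is the saturated six-membered ring C2-C10-C3-C8-C1-N6, with N6 as its lone nitrogen. What happens here is a piperidine ring passing out of its chair. C2 carries the methyl group C9, and C10, C3 and C1 are plain ring methylene carbons. C8 carries C7, a carbon in the five-membered half of a fused aromatic bicycle; that bicycle also holds an amino group and a fluorinated phenyl ring, which leads through an amide to a trifluoromethyl pyridine. N6 is bonded to the carbonyl carbon C5, which bears O4 and goes on to a cyclobutane ring with a hydroxyl group.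

The drawing leaves several things open. Which way do C9 and C7 point from the ring? Is this chair the ring's best one? What shape does the ring reach? How deep is the pucker along the way? Does N6 stay planar, and does the amide turn about N6-C5?

In the chair, C9 on C2 is axial and C7 on C8 is equatorial. A chair with an axial group need not be the lower of the ring's two chairs. From the chair the ring goes over to a twist-boat. The ring's puckering amplitude is 0.55 Å in the chair, 0.54 Å at the top of the barrier and 0.74 Å in the twist-boat. At the top of the barrier the total of the bond angles around N6 comes to 358°; it is about 360° in the chair and about 355° in the twist-boat. The tilt about N6-C5, counted from flat, measures about 10° at the top of the barrier. The potential was built to copy ωB97M-V with def2-TZVPD. Now for the energies. Energies are gas-phase electronic energy, measured from the starting minimum, unless noted. The path crosses an 8.6 kcal/mol barrier in electronic energy, alongside a free energy barrier of 9.1 kcal/mol at 298 K (Grimme's treatment of low modes). The path was traced from one starting conformer. The second minimum sits 4.7 kcal/mol above the first in electronic energy. In free energy at 298 K, end minus start is 4.8 kcal/mol. That leaves a return barrier of 3.9 kcal/mol in electronic energy. This is the first leg of a ring inversion; the way on to the other chair was not computed.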